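The reactant `C/[CH:8]=[CH:3]\[CH2:1][O:9]/[CH:5]=[CH:4]/C(N)=O` is an open chain in which the oxygen O9 links two unsaturated fragments. On one side O9 is bonded to the methylene carbon C1, which is joined to C3, and C3 is doubly bonded to C8, a carbon that bears a methyl group. On the other side O9 is bonded to C5, which is doubly bonded to C4, and C4 carries a primary amide group. In the product `C[C@H:8]([CH:3]=[CH2:1])[C@@H:4](C(N)=O)[CH:5]=[O:9]` the chain has been reconnected. The bond C4-C8 forms and the bond O9-C1 breaks. Around these two changes the multiple bonds shift: C5-O9 rises to a double bond and becomes the aldehyde group, C1-C3 rises to a double bond and becomes a terminal vinyl group, while C4-C5 drops to a single bond and C3-C8 drops to a single bond. C4 and C8 end as two neighbouring stereocentres. The reacting atoms C1, C3, C8, C4, C5 and O9 close a ring of six atoms at the transition state, in a chair shape with the amide carbonyl group s-cis to the reacting C4-C5 double bond.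

From the structures alone the forecaster reasoned that all changes would pass through a single cyclic transition state. The methyl group on C8 was expected to matter little for the barrier. The forecaster argued that the amide group on C4 would spread out the negative charge gathering on the oxygen-bearing fragment as the carbon-oxygen bond loosens, and it reasoned that this should bring the barrier beneath that of an unsubstituted parent. The forecaster thought that the gain of a carbonyl group would pull the transition state toward the reactant side, but it judged that the cost of breaking the carbon-oxygen bond before the carbon-carbon bond develops would keep the transition state in the middle of the path. The cleavage was accordingly expected to run in front of the bond formation.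

Two conventions are needed for following the path. On energies, unless something else is named, an energy here is an electronic energy at B3LYP-D3(BJ)/def2-SVP in the gas phase, and a barrier is counted from the minimum at the reactant end of the path. On the bonds, by bond order is meant the Wiberg bond order in the IAO basis, by charge the IAO charge.

The place to look near the reactant end is the distance between the two carbon termini and the state of the ether bond: at 4% of the stretch of the path in which the bonds change the electronic energy at B3LYP-D3(BJ)/def2-SVP in the gas phase is 14.1 kcal/mol above the minimum at the reactant end of the path, with C4-C8 at 2.73 Å (bond order 0.04), O9-C1 at 1.54 Å (0.82). What comes next is the top of the profile, where the calculation finds a barrier in electronic energy above the minimum at the reactant end of the path at B3LYP-D3(BJ)/def2-SVP in the gas phase that comes to 25.4 kcal/mol. A single-point energy on the same geometries yields a barrier in electronic energy above the minimum at the reactant end of the path at ωB97M-V/def2-TZVP//B3LYP-D3(BJ)/def2-SVP in the gas phase that comes to 31.5 kcal/mol. As to the height, the blind forecast of 26.0 kcal/mol for the barrier in electronic energy above the minimum at the reactant end of the path at B3LYP-D3(BJ)/def2-SVP in the gas phase was 0.6 kcal/mol too high, which counts as a hit. The position of the saddle point in the stretch is a separate question, and the blind forecast that the transition state would be central holds: judged by how far the bond changes have come, the transition state is central.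

Beyond the top, the same two contacts are worth inspecting again on the product side: at 76% of the stretch of the path in which the bonds change the electronic energy at B3LYP-D3(BJ)/def2-SVP in the gas phase is 14.8 kcal/mol above the minimum at the reactant end of the path, with C4-C8 at 2.01 Å (bond order 0.65), O9-C1 at 2.37 Å (0.08). Each bond has its own midpoint of change. O9-C1 reaches half of its change at 32% of the stretch of the path in which the bonds change, whereas C4-C8 reaches half of its change at 60% of that stretch. Regarding the sequence of the two bonds, the blind forecast that O9-C1 would change before C4-C8 along the path holds: along the path C4-C8 lags behind O9-C1. The forecast that the path would run in one stage holds: along the path the bonds change in one stage.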